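In `N#CC[N:4]=[N+:3]=[N-:9].CCO[C:6]1=[CH:7]CCC1>>CCO[C@:6]12CCC[C@H:7]1[N:9]=[N:3][N:4]2CC#N` the bonds to make are N4-C6 and N9-C7, and the bonds to weaken are N4-N3 and C6-C7, each of which drops to a single bond. As drawn, from left to right, this step is a 1,3-dipolar cycloaddition of an azide to an alkene. Partner A is `N#CC[N:4]=[N+:3]=[N-:9]`, which bears N3, N4 and N9, and partner B is `CCO[C:6]1=[CH:7]CCC1`, which bears C6 and C7.

Reading the drawing: N4 is the azide nitrogen that carries a methylene with the cyano group on it, N3 is the middle nitrogen, and N9 is the terminal one. C6 carries the ethoxy group, and C7, its neighbour, carries one hydrogen. The ring of partner B has five carbon atoms. In the product C6 is bonded to the ethoxy oxygen, N4, C7 and a ring methylene, and a new ring runs through N3, N4, N9, C6 and C7.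

A note on terms for later: by bond order is meant the Wiberg bond order in the IAO basis, by charge the IAO charge, at B3LYP-D3(BJ)/def2-SVP.

Open questions. Do the bonds change in one stage? Do the two new bonds grow evenly, or does one run ahead? How far has each come at the saddle point? Which partner gives electrons? What does it cost to bend each partner into shape? How high is the climb, and where does the step end?

Geometry comes first. The optimised saddle point has N4-C6 at 2.40 Å and N9-C7 at 2.05 Å at the transition state. For scale, the path closes with N4-C6 measuring 1.47 Å at the product end of the path and N9-C7 measuring 1.48 Å.

In terms of bonding, the saddle point carries N4-C6 with a bond order of 0.18 at the transition state and N9-C7 with a bond order of 0.41. The two bonds on their way to single bonds show N4-N3 with a bond order of 1.39 and C6-C7 with a bond order of 1.39. As progress, N4-C6 has covered 19% of the way to its product bond order, and N9-C7 has covered 42% of the way to its product bond order.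

Where does that place the saddle point between the two ends? On average the two forming bonds stand at 30% of their change in bond order, and the transition state is early. Is there a stop between the ends? Along the path the bonds change in one stage. Along the path N4-C6 lags behind N9-C7. The saddle point has a single imaginary frequency of 302i cm-1, and of the stretching of the two forming bonds in the imaginary mode, N9-C7 makes up 73%.

Now the electrons. Partner B has given up 0.27 e of charge at the transition state, and partner A has taken up 0.27 e of charge at the transition state. At the ethoxy-bearing carbon the path shows 0.18 e on C6 at the reactant end of the path and then 0.27 e on C6 at the transition state.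

Energies now: unless the sentence names something else, read every energy as free energy (harmonic, 1 M) at ωB97M-V/def2-TZVP on geometries from B3LYP-D3(BJ)/def2-SVP in the gas phase and every barrier as measured from the complex of the two partners. What do the orbitals of the separate partners say on the electron question? The gap from the HOMO of partner A to the LUMO of partner B at B3LYP-D3(BJ)/def2-SVP, 9.0 eV, is larger than the gap from the HOMO of partner B to the LUMO of partner A at B3LYP-D3(BJ)/def2-SVP, 4.2 eV.

Next, the price of bending each partner. The electronic distortion energy of partner A at B3LYP-D3(BJ)/def2-SVP in the gas phase, 24.3 kcal/mol, is larger than that of partner B, 7.5 kcal/mol. Set against this, the calculation has an electronic interaction energy of -24.8 kcal/mol between the two distorted partners at the transition state at B3LYP-D3(BJ)/def2-SVP in the gas phase. The 24.3 kcal/mol of electronic energy to distort partner A, the 7.5 kcal/mol of electronic energy to distort partner B and the electronic interaction energy of -24.8 kcal/mol between them add up to the barrier of 7.0 kcal/mol in electronic energy above the separated molecules at B3LYP-D3(BJ)/def2-SVP in the gas phase.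

Now the step itself: how high is the climb from the complex? The calculation gives a barrier of 24.7 kcal/mol above the complex of the two partners, in free energy (harmonic, 1 M) at ωB97M-V/def2-TZVP//B3LYP-D3(BJ)/def2-SVP in the gas phase.

Where does the step end? It closes at `CCO[C@]12CCC[C@H]1N=NN2CC#N`, with a reaction energy that comes to -22.6 kcal/mol between the minima at the two ends of the path, in free energy (harmonic, 1 M) at ωB97M-V/def2-TZVP//B3LYP-D3(BJ)/def2-SVP in the gas phase.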